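Start with what the forecaster had on its desk: the structures, the bonds that change, the level, the medium and the question asked. It saw no number of the calculation, so picture someone with a pencil and nothing more. Now take the same seat and read the drawing with care.

The step in front of you is `[CH2:7]=[O+:2][O-:9].CC(=O)O[C:8]1=[CH:5]CCC1>>CC(=O)O[C@:8]12CCC[C@H:5]1[O:9][O:2][CH2:7]2`. The step drawn here, read from left to right, is a 1,3-dipolar cycloaddition of a carbonyl oxide to an alkene. Partner A is `[CH2:7]=[O+:2][O-:9]`, which bears O2, C7 and O9, and partner B is `CC(=O)O[C:8]1=[CH:5]CCC1`, which bears C5 and C8. Where do the labelled atoms sit? In partner A, C7 is the carbon end of the three-atom chain, O9 is the oxygen end, and O2 stands in the middle. In partner B, the acetoxy group stands on C8, and C5 carries one hydrogen. Two bonds form, C7-C8 and O9-C5. C8-C5 drops to a single bond, and C7-O2 drops to a single bond as well. The product carries a new five-membered ring with two oxygen atoms side by side, fused to the old five-membered carbon ring.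

What would you make of that from the drawing alone? The forecaster reasoned that the carbonyl oxide was a very reactive dipole and that the enol ester was an electron-rich, polarized alkene. It concluded that the pairing was well matched and that this should ease the barrier.

And the two new bonds, how would they compare? The forecaster argued that the acetoxy oxygen on C8 would feed electron density toward C5. It reasoned that O9 was the electron-rich end of the dipole and that C7 was the electron-poor end. It thought that C8 could carry a positive charge with support from the ester oxygen. So the forecaster expected O9-C5 to be noticeably shorter than C7-C8 at the transition state.

One question remained, the place of the transition state along the path. The forecaster judged that ring formation would release a great deal of energy. It concluded that the transition state should lie early.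

Now to the calculation, with a word on its terms: barriers are counted from the complex of the two partners; unless something else is named they are given in electronic energy, in the gas phase, at ωB97M-V/def2-TZVP//B3LYP-D3(BJ)/def2-SVP. How high is the climb, then? The calculation gives a 4.9 kcal/mol barrier in electronic energy above the complex of the two partners at ωB97M-V/def2-TZVP//B3LYP-D3(BJ)/def2-SVP in the gas phase. The blind forecast of 6.0 kcal/mol for the barrier in electronic energy above the complex of the two partners at ωB97M-V/def2-TZVP//B3LYP-D3(BJ)/def2-SVP in the gas phase came out 1.1 kcal/mol too high, which counts as a hit. Over the whole path, the energy balance is a -67.7 kcal/mol reaction energy in electronic energy between the minima at the two ends of the path at ωB97M-V/def2-TZVP//B3LYP-D3(BJ)/def2-SVP in the gas phase.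

What does it take to distort the two partners into their shapes at the saddle point? The electronic distortion energy of partner A at B3LYP-D3(BJ)/def2-SVP in the gas phase, 3.8 kcal/mol, and that of partner B, 4.3 kcal/mol, are about the same. Against that cost stands an electronic interaction energy of -15.7 kcal/mol between the two distorted partners at the transition state at B3LYP-D3(BJ)/def2-SVP in the gas phase. Which pair of frontier orbitals lies closer in energy? The gap from the HOMO of partner B to the LUMO of partner A at B3LYP-D3(BJ)/def2-SVP, 3.9 eV, is smaller than the gap from the HOMO of partner A to the LUMO of partner B at B3LYP-D3(BJ)/def2-SVP, 6.5 eV.

Next, look at the geometry, one new bond at a time. The optimised saddle point has a C7-C8 distance of 2.45 Å at the transition state. As for this distance, the forecast of 2.35 Å for C7-C8 came out 0.10 Å too short, which counts as a hit. For scale, the finished bond has a C7-C8 distance of 1.54 Å at the product end of the path.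

Turn now to the bond at the oxygen end of the dipole. The same structure has an O9-C5 distance of 2.35 Å at the transition state. The forecast of 2.05 Å for O9-C5 came out 0.30 Å too short. Set beside it, the finished bond has an O9-C5 distance of 1.43 Å at the product end of the path.

Now to the electrons: by bond order is meant the Wiberg bond order in the IAO basis, by charge the IAO charge, at B3LYP-D3(BJ)/def2-SVP. At the saddle point you meet C7-C8 with a bond order of 0.21 at the transition state and O9-C5 with a bond order of 0.20. Inside the partners, the calculation has C7-O2 with a bond order of 1.42 and C8-C5 with a bond order of 1.59.

How far along are the new bonds on that scale? C7-C8 stands at 20% of its change in bond order, and O9-C5 stands at 19% of its change in bond order. On average the two forming bonds stand at 19% of their change in bond order. At the transition state, C7-C8 and O9-C5 are about equally far along. The blind forecast that the transition state would be early holds: the transition state is early.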